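Look at what sits around the reacting atoms in `c1cncc(C[S:3][O:6][CH2:5][C:8]#[CH:9])c1>>c1cncc(C[S@:3]([CH:9]=[C:8]=[CH2:5])=[O:6])c1`. On the left you have S3 with two neighbours: a methylene group that carries a pyridine ring, and O6. O6 is bonded in turn to C5, a methylene carbon, and C5 is bonded to C8, one end of a carbon-carbon triple bond. The other end of that triple bond, C9, is a terminal alkyne carbon with one hydrogen on it. The step drawn here, read from left to right, is a [2,3]-sigmatropic rearrangement of a propargylic sulfenate to an allenyl sulfoxide.

Which atoms should you watch? Count along the chain from the sulfur: S3, O6, C5, C8, C9. That makes five atoms, and the two ends of this chain, S3 and C9, are the atoms that become bonded. Which bond forms? C9-S3 forms, joining the sulfur to the terminal alkyne carbon. Which bond breaks? C5-O6 breaks, parting the oxygen from its methylene carbon. The three remaining changes are changes of bond order, and the drawn structures show each of them: O6-S3 rises to a double bond, C8-C5 rises to a double bond, and C9-C8 drops from a triple to a double bond. At the saddle point the reacting atoms form a ring of five atoms. The pyridine ring and its methylene group are spectators as drawn, and that methylene group stays bonded to S3. What is new on the right? An allene unit, made of C9, C8 and C5, is bonded to S3 through C9, and S3 also bears the doubly bonded O6 and is drawn with a defined configuration.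

Both barriers are electronic energies in the gas phase, counted from the reactant at its lowest located minimum, on geometries from B3LYP-D3(BJ)/def2-SVP. This step's barrier is 25.1 kcal/mol at B3LYP/def2-SVP and 21.5 kcal/mol at B3LYP-D3(BJ)/def2-SVP: it moves by -3.6 kcal/mol. That move has a median of -2.3 kcal/mol in its class (65 steps computed alike) and runs from -4.0 kcal/mol to -0.8 kcal/mol in eight of ten: this step lies inside that span. A next step of this class computed alike: its barrier at B3LYP/def2-SVP plus the class's median, give or take 1.7 kcal/mol, is what to expect at B3LYP-D3(BJ)/def2-SVP: it held in eight of ten or more of these steps. This step's own sum, 22.8 kcal/mol, misses its barrier at B3LYP-D3(BJ)/def2-SVP by 1.3 kcal/mol: within the allowance; without the median added the miss is 3.6 kcal/mol; this step is one of the 65 steps counted.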